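Which bonds change between the labelled atoms of this step, and what sits at those atoms?

In `C[N+:4](=[CH2:9])[N-:1]C(=O)C(F)(F)F`, N1 carries a formal negative charge and a trifluoroacetyl group, whose carbonyl carbon bears the trifluoromethyl group, and N1 is bonded to N4. N4 carries a formal positive charge and a methyl group and is double-bonded to C9, a methylene end with two hydrogens. In `CS(=O)(=O)/[CH:2]=[CH:3]/C`, C2 and C3 are joined by a double bond, and each has one hydrogen. C2 bears the methylsulfonyl group, attached through sulfur, and C3 bears a methyl group; these two groups stand trans across the double bond. The whole change as drawn is `C[N+:4](=[CH2:9])[N-:1]C(=O)C(F)(F)F.CS(=O)(=O)/[CH:2]=[CH:3]/C>>CS(=O)(=O)[C@@H:2]1[N:1](C(=O)C(F)(F)F)[N:4](C)[CH2:9][C@H:3]1C`. As drawn, from left to right, this step is a 1,3-dipolar cycloaddition of an azomethine imine to an alkene.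

Two bonds form. C9-C3 joins the methylene end to the carbon with the methyl group, and N1-C2 joins the nitrogen with the trifluoroacetyl group to the carbon with the methylsulfonyl group. C9-N4 drops to a single bond, and C3-C2 drops to a single bond. The product `C[C@@H:3]1[CH2:9][N:4](C)[N:1](C(=O)C(F)(F)F)[C@H:2]1S(C)(=O)=O` has a five-membered ring, running N1, N4, C9, C3, C2 and back to N1. In it, N1 and N4 are neutral, and C2 and C3 are stereocentres.

Nothing was optimised in a solvent model: the gas-phase geometries are kept, and the energy in such a model is computed on them as they are; each barrier stands above the separated molecules; every barrier here is an electronic energy at B3LYP-D3(BJ)/def2-SVP. This step's numbers are for its exo transition state, which lies above the endo one. This step's barrier is 9.5 kcal/mol in a conductor-like polarizable continuum model of acetonitrile and 8.7 kcal/mol in the SMD (solvation model based on density) continuum model of acetonitrile; that makes a shift of -0.8 kcal/mol. Looking at all 247 counted steps of this class, this change of model moves the barrier by -0.7 kcal/mol in the median; -1.2 kcal/mol to -0.4 kcal/mol covers eight of ten steps; this step is one of the counted; it lies within that span. When a further step of the class is taken up, the class's rule gives that step's barrier in the SMD model of acetonitrile as the one in the conductor-like model of acetonitrile less 0.7 kcal/mol, plus or minus 0.5 kcal/mol, the span's greatest distance from the median; no error of a continuum model is in that margin, only the spread of the shift; the margin of this class is larger than half of its median shift (0.5 kcal/mol against 0.7 kcal/mol): in eight of ten counted steps the barrier shifts the same way, by -1.2 kcal/mol at one end and -0.4 kcal/mol at the other. This step's barrier by the rule is 9.5 kcal/mol less 0.7 kcal/mol, which is 8.8 kcal/mol, and the calculation in the SMD model of acetonitrile has 8.7 kcal/mol, so that 0.1 kcal/mol lies between the two, inside the margin; with nothing taken off the gap would be 0.8 kcal/mol. On the same geometries the more reliable ωB97M-V/def2-TZVP puts this step's gas-phase barrier 10.4 kcal/mol higher than B3LYP-D3(BJ)/def2-SVP does.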